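The forecaster could see two drawings, the list of bonds that change, and the level and medium of the work; it saw no length, no bond order and no energy. The reactant is `C=[C:1](/[CH:4]=[CH:6]\N)[CH2:7]C` and the product is `C=[C:1]=[CH:4][CH:6](N)[CH2:7]C`. In the reactant the ethyl group hangs on C1 through C7, and C6 carries the amino group. In the product C7 sits on C6. Between the two drawings C7-C6 forms and C7-C1 breaks, C1-C4 rises to a double bond and C4-C6 drops to a single bond. The reacting atoms C1, C4, C6 and C7 make a ring of four at the saddle point.

The forecaster reasoned that a saturated carbon has a single bond to offer and could not hold on well to both carbons at once. It therefore expected both the breaking and the forming bond to be stretched beyond a normal single bond. It expected this kind of shift to be costly in itself. The forecaster thought that the amino group would steady what develops on the carbon that C7 approaches, and that this would take something off the barrier. The forecaster judged the product to be the poorer side in energy, since the conjugation of the amino group with the diene would be gone there. It reasoned that such a step should have a late transition state. The forming bond should then be the shorter of the two.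

The RGD1 data set reports no path followed from this saddle point at a DFT level; it assigned the saddle point to this reaction with a trained classifier. The saddle point and the energies are the set's: electronic energies at B3LYP-D3/TZVP in the gas phase, each side as the set optimised it. Ours, at B3LYP-D3(BJ)/def2-SVP on the set's geometries, are the bond orders (Wiberg, IAO basis) and the IAO charges.

At the saddle point the calculation gives 2.40 Å for C7-C6 and 2.31 Å for C7-C1 at the transition state. The bond orders there show C7-C6 with a bond order of 0.33 and C7-C1 with a bond order of 0.41. On how far each has come: C7-C6 stands at 33% of its change in bond order, and C7-C1 stands at 59% of its change in bond order. On the pair as a whole: the two forming and breaking bonds have made 46% of their change in bond order on average. The two bonds of the carbon chain inside the ring show C1-C4 with a bond order of 1.62 and C4-C6 with a bond order of 1.25. The migrating carbon carries a charge of -0.35 e on C7.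

Now the energies. The calculation gives a barrier above the reactant that comes to 93.4 kcal/mol. For the step as a whole it gives a reaction energy of 18.9 kcal/mol. For the back reaction it gives a reverse barrier of 74.4 kcal/mol above the product.

The verdicts come item by item. On the forming bond: the blind forecast of 2.20 Å for C7-C6 at the transition state came out 0.20 Å too short. On the breaking bond: the forecast of 2.30 Å for C7-C1 came out 0.01 Å too short, which counts as a hit. On the position of the saddle point: the blind forecast that the transition state would be late does not hold: this is a central transition state. On the barrier: the blind forecast of 47.0 kcal/mol for the barrier came out 46.4 kcal/mol too low.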